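`CC[S:1]([CH2:7][CH3:9])=[N:3]C(=O)c1ccc(Cl)cc1`

H9-N3 has to be made, and H9-C9 and C7-S1 have to be broken, in `CC[S:1]([CH2:7][CH3:9])=[N:3]C(=O)c1ccc(Cl)cc1>>[CH2:9]=[CH2:7].CC[S:1][NH:3]C(=O)c1ccc(Cl)cc1`. The step drawn here, read from left to right, is a syn elimination of a sulfilimine over five centres, the nitrogen taking the beta hydrogen, giving an alkene and a sulfenamide.

The starting material `CC[S:1]([CH2:7][CH3:9])=[N:3]C(=O)c1ccc(Cl)cc1` has two ethyl groups on sulfur S1 and a double bond from S1 to nitrogen N3. N3 carries an acyl group, a benzoyl group with a chlorine para to the carbonyl carbon, and it has no hydrogen of its own. The ethyl group that reacts is the labelled one: C7 is its methylene carbon, bonded to S1, and C9 is its methyl carbon, which holds H9 among its three hydrogens. Read along the chain, the reacting atoms run N3, S1, C7, C9, H9, and the new bond joins the two ends of that chain. One neutral molecule stands on the left, with no formal charge drawn on any atom, and two neutral molecules stand on the right. What is new on the right is this: C9-C7 rises to a double bond, giving ethene `[CH2:9]=[CH2:7]`, and in the sulfenamide `CC[S:1][NH:3]C(=O)c1ccc(Cl)cc1` N3 now bears the former H9 beside its acyl group. S1 now bears one ethyl group, and the sulfur-nitrogen bond is drawn single.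

Both barriers count from the reactant at its lowest located minimum, at B3LYP-D3(BJ)/def2-SVP in the gas phase, with geometries and harmonic frequencies of that level; in this class one molecule passes through the saddle point. A barrier with zero-point energy is the electronic barrier plus the change in the energy that vibrations retain at absolute zero. -4.0 kcal/mol: that is the correction of this step, whose barrier is 26.2 kcal/mol in electronic energy and 22.2 kcal/mol with zero-point energy. The median of the corrections over 95 counted steps of this class is -3.7 kcal/mol; between -3.9 kcal/mol and -3.5 kcal/mol lie four of five; the step told here lies under that range. The electronic barrier of a further step, lowered by 3.7 kcal/mol, estimates the barrier with zero-point energy; the margin, 0.2 kcal/mol, was enough for at least four in five counted steps. Here: 26.2 kcal/mol less 3.7 kcal/mol leaves 22.5 kcal/mol, against 22.2 kcal/mol computed: 0.3 kcal/mol apart, outside the margin. With the geometries unchanged, a better level, ωB97M-V/def2-TZVP, gives this step an electronic barrier of 36.4 kcal/mol.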